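Begin with what you can read off the drawing: `O/[N:7]=[CH:2]\O.C[CH2:1]C>>C[CH:1](C)[CH:2](O)[NH:7]O`. C2 carries a hydroxyl group, and so does N7 at the other end of the double bond. C1 sits between two methyl groups and carries H1. What has to happen to these atoms? C1-C2 forms, H1-N7 forms and C1-H1 breaks, while C2-N7 drops to a single bond. At the transition state the reacting atoms form a ring of four atoms.

What might you expect from these structures alone? The forecaster reasoned that no neighbouring group would loosen C1-H1. The forecaster thought that the tight ring of four atoms would make the step costly. It argued that the hydroxyl groups would polarize the double bond and would help only slightly. And how would the bonds move? The forecaster expected C1-H1 to change ahead of H1-N7, and it expected C1-C2 to form only afterwards. The forecaster pictured an arrangement close to an ion pair in between. The transition state should be late, with H1 largely transferred and C1-C2 still long. The path should run in two stages, with the hydrogen transfer leading and carbon-carbon bond formation completing it.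

Now turn to the calculation, and follow the path from its reactant end. Energies are given in electronic energy at B3LYP-D3(BJ)/def2-SVP in the gas phase, unless something else is named, and a barrier is counted from the complex of the two partners. Throughout, the bond orders are of Wiberg's kind, in the IAO basis and the charges are IAO charges. Keep your eye on C1-C2, H1-N7 and C1-H1: at 24% of the stretch of the path in which the bonds change the electronic energy at B3LYP-D3(BJ)/def2-SVP in the gas phase is 54.0 kcal/mol above the complex of the two partners, with C1-C2 at 2.23 Å (bond order 0.05), H1-N7 at 1.78 Å (0.01), C1-H1 at 1.06 Å (0.75).

Where does the transition state lie? The transition state comes at 54% of the stretch of the path in which the bonds change. The blind forecast that the transition state would be late does not hold: the three forming and breaking bonds have made 50% of their change in bond order at the transition state, on average: by that measure (under 40% early, over 60% late) it is central; where it lies on the way, in per cent of the stretch, is another measure.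

How high is the transition state? The calculation gives a barrier in electronic energy above the complex of the two partners at ωB97M-V/def2-TZVP//B3LYP-D3(BJ)/def2-SVP in the gas phase that comes to 91.3 kcal/mol. Beside it stands a barrier in electronic energy above the complex of the two partners at B3LYP-D3(BJ)/def2-SVP in the gas phase that comes to 90.3 kcal/mol. The blind forecast of 60.0 kcal/mol for the barrier in electronic energy above the complex of the two partners at B3LYP-D3(BJ)/def2-SVP in the gas phase was 30.3 kcal/mol too low.

Do the bonds change together or one after the other? C1-H1 is half changed at 44% of the stretch of the path in which the bonds change, C1-C2 is half changed at 59% of that stretch and H1-N7 is half changed at 59% of that stretch. At the transition state, C1-H1 is further along than H1-N7. On the sequence, the blind forecast that C1-H1 would change before H1-N7 along the path has the numbers leaning in its favour: they put C1-H1 ahead, though not by enough on every measure for a firm call. As for the stages, the forecast that the path would run in two stages does not hold: the path has a single stage.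

Now look at the same three bonds, C1-C2, H1-N7 and C1-H1, once more: at 75% of the stretch of the path in which the bonds change the electronic energy at B3LYP-D3(BJ)/def2-SVP in the gas phase is 62.5 kcal/mol above the complex of the two partners, with C1-C2 at 2.06 Å (bond order 0.72), H1-N7 at 1.06 Å (0.80), C1-H1 at 1.94 Å (0.02). At 75% of that stretch the path is not yet at its end: the energy there lies 60.6 kcal/mol above the minimum at the product end of the path. The calculation gives a reaction energy in electronic energy between the minima at the two ends of the path at B3LYP-D3(BJ)/def2-SVP in the gas phase that comes to 1.9 kcal/mol.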